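What sits on or next to the reacting atoms can be read off the reaction as drawn: `C[CH:1]=[C:4]=O.CC=[C:6]=[O:7]>>C/C=[C:6]1\[C@@H:1](C)[C:4](=O)[O:7]1`. Both reactants are one and the same molecule, `CC=C=O`, and only the labels tell the two apart. In `C[CH:1]=[C:4]=O`, C1 carries one hydrogen and one methyl group and is doubly bonded to C4, and C4 in turn holds a doubly bonded oxygen that has no label. In `CC=[C:6]=[O:7]`, C6 stands in the middle, doubly bonded to O7 on one side and on the other to an unlabelled carbon, which carries one hydrogen and one methyl group. So on one molecule the methyl group sits directly on a reacting atom, C1, and on the other it sits on the carbon next to the reacting atom C6.

The step drawn here, read from left to right, is a [2+2] cycloaddition of two ketenes to a 4-alkylidene beta-lactone (the diketene type).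

Which new bonds link the two molecules? There are two. C1-C6 forms between the methyl-bearing end of one molecule and the middle carbon of the other. C4-O7 forms between the middle carbon of the one molecule and the oxygen of the other.

What becomes of the double bonds at these atoms? C1-C4 drops to a single bond, and C6-O7 drops to a single bond. The double bond from C4 to its unlabelled oxygen stands in the product as drawn, and so does the double bond from C6 to the carbon with the methyl group.

What does the product look like? It is `C/C=[C:6]1\[C@@H:1](C)[C:4](=O)[O:7]1`, and it holds every atom of both reactants. Its four-membered ring runs from C6 to C1, on to C4, on to O7 and back to C6. C4 is the carbonyl carbon of a ring ester, and O7 is the ring oxygen between C4 and C6.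

What do the ring carbons bear? C6 carries the double bond that leaves the ring, and the carbon at the far end of that bond has its hydrogen and its methyl group. C1 still has its hydrogen and its methyl group, and it now bears four different groups, drawn in one configuration. All atoms are formally neutral in all three structures.

How far a bond has come means the share that it has made of its change in Wiberg bond order between the path's two ends; energies are electronic, at B3LYP-D3(BJ)/def2-SVP, in the gas phase, counted from the complex of the two partners.

23.4 kcal/mol up to the saddle point, -27.6 kcal/mol from end to end of the path.

The saddle point has C1-C6 at 1.64 Å (bond order 0.73) and C4-O7 at 2.42 Å (bond order 0.15).

44%: so far, on the mean, the two forming bonds have come at the saddle point; over 251 steps of the class, computed alike, the median is 33%, and the middle eight tenths run from 26% to 44%: this step lies at the upper edge of that span, within a point of its end.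

Halved at the median of their reaction energies, -30.8 kcal/mol, these steps show a median of 28% at the saddle points of the more downhill half and of 39% in the other half: in this class the bonds have come less far at the saddle points of the more downhill steps; this step is of the less downhill half.

Beside two other classes computed alike, from the most downhill on, each with its median reaction energy and the median of how far the bonds have come at its saddle points: 3,848 steps of the kind a Diels-Alder reaction: -34.9 kcal/mol, 35%; this step's own class, 251 steps: -30.8 kcal/mol, 33%; 90 steps of the kind a retro-Diels-Alder loss of an alkyne from a 7-oxanorbornadiene to a furan: +11.2 kcal/mol, 60%.

In 97 of every 100 steps of this step's class the bond that stands in C1-C6's place is further along at the saddle point than the one in C4-O7's, in 0 the other way round; in 3 the two are level or no call can be made; in this step C1-C6 is the further along.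

On a next step of this step's class allow for 11 points to either side of the class's median: eight of ten or more of its steps lie within that; less far the more downhill that next step is.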